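The first reaction is drawn as `C/[CH:12]=[N+:7](\[C:5]#N)[CH2-:4]>>C/[CH:12]=[N:7]/[CH2:4][C:5]#N`, and the second reaction as `C[C:8](C)=[CH2:11].[H]/[N:13]=[NH+:1]\[NH-:6]>>C[C:8]1(C)[NH:6][NH:1][NH:13][CH2:11]1`. Each drawing has its reacting atoms labelled, and each label belongs to its own drawing alone.

Take the first reaction. A single small molecule goes in, with four carbons and two nitrogens. Its centre is N7, which bears a formal plus charge and has three neighbours: C12 through a double bond, C5 of a cyano group, and the methylene end C4, which bears the formal minus charge. C12 carries one hydrogen and a methyl group. The two formal charges therefore stand on directly joined atoms.

The change is the move of the cyano group. C4-C5 forms and N7-C5 breaks, in the same step. The cyano carbon leaves the nitrogen and comes to rest on the neighbouring methylene carbon, and it takes its own nitrogen along, with the triple bond between them drawn on both sides of the arrow. C12 and N7 are drawn with a double bond on both sides as well, and C4 and N7 stay joined.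

What stands at the end has no formal charges. N7 is a neutral nitrogen with two neighbours, C4 is a plain methylene group between N7 and C5, and the cyano group now hangs on carbon. The atoms that went in are the atoms that come out, still in one molecule: an open chain that runs from the methyl group through C12, N7 and C4 to the cyano group.

The calculation traces the move of the cyano group from N7 to C4 along a single path. All barriers here stand at ωB97M-V/def2-TZVP on geometries from B3LYP-D3(BJ)/def2-SVP in the gas phase; the first reaction's barriers are counted from the minimum at the reactant end of the path, the second's from the separated molecules. A frequency calculation at B3LYP-D3(BJ)/def2-SVP gives the zero-point and thermal terms; the temperature is 298.15 K. The barrier of the first reaction, kind by kind, in kcal/mol: 24.5 (electronic energy), 23.9 (with zero-point energy), 23.4 (enthalpy), 24.6 (free energy, harmonic, 1 atm), 24.4 (free energy, low modes after Grimme, 1 M).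

The second reaction brings two molecules. One is an alkene with four carbons: C8 bears two methyl groups, C11 is a methylene end, and a double bond joins the two. The other is a chain of three nitrogens, N13, N1 and N6, each with one hydrogen. N13 is double-bonded to N1, N1 bears a formal plus charge, and N6 at the other end of the chain bears a formal minus charge.

The two ends of the nitrogen chain meet the two carbons of the alkene. C8-N6 forms, and C11-N13 forms in the same step, so a ring closes. C8-C11 drops to a single bond, and N1-N13 drops to a single bond. N6 and N1 are joined by a single line on both sides of the arrow. No bond breaks as drawn, and no atom leaves.

What stands at the end is one molecule, a saturated ring of five atoms: C8, N6, N1, N13 and C11, in that order round the ring. Three of the ring atoms are nitrogens in a row, each still with its hydrogen, and two are carbons. C8 keeps its two methyl groups and now has N6 as a neighbour, while C11 is a ring methylene next to N13. The formal charges are gone here too, and single bonds stand where both partners had a double bond. From electronic energy to free energy, the second reaction's barrier in kcal/mol reads 18.3 (electronic energy), 19.9 (zero-point energy added), 18.9 (enthalpy), 31.9 (free energy, harmonic, 1 atm), 30.1 (free energy, low modes after Grimme, 1 M).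

What stands left of each arrow comes in next, counted by species. At 298.15 K a move of the standard state from 1 atm to 1 M takes 1.9 kcal/mol (RT ln 24.46) off a free-energy barrier where two molecules become one saddle point, as in the second reaction; where one species goes in, as in the first reaction, it changes nothing. What is left of the last step once the standard state is set aside, -0.2 in the first reaction and +0.1 kcal/mol in the second, is the low modes' treatment after Grimme.

Set side by side, the second reaction starts from two molecules, the first reaction from one; in neither is a hydrogen among the atoms whose bonds form or break.

The drawings have more in common than that. Each starts with a nitrogen that bears a formal plus charge beside an atom that bears a formal minus charge, each ends with no formal charge at all, and each ends as one molecule. They part in their shapes. The first drawing moves a group from one atom to its neighbour and ends as an open chain, while the second adds one partner across the other and ends as a ring. One bond forms and one breaks in the first drawing; two bonds form and none breaks in the second.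

For the migrating cyano group and the closing ring, the first reaction's barrier is the higher by 6.2 kcal/mol in electronic energy and the lower by 5.7 kcal/mol in free energy (low modes after Grimme, 1 M): the two have changed places.

One chain rearranges on one side of the comparison, and two partners close a ring on the other. Zero-point energy gives -2.2, the step to enthalpy +0.5, the step to free energy -11.8 and the last step +1.6 kcal/mol to the first reaction's barrier less the second's: in sum -11.9 kcal/mol, from +6.2 kcal/mol in electronic energy to -5.7 kcal/mol in free energy (low modes after Grimme, 1 M); a plus raises the first reaction's barrier against the second's. Of the four steps the step to free energy moves the gap most; what the step to free energy gives, the last step takes back in part.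

Back at the drawings, with the rearranging chain and the closing ring, going from enthalpy to free energy (harmonic, 1 atm) moves the second reaction's barrier by +13.0 and the first reaction's by +1.2 kcal/mol: the second reaction's step is the higher by 11.8 kcal/mol.

In the cyano shift one molecule goes in, and at its saddle point, with C4-C5 forming and N7-C5 breaking, it is still one structure. The first reaction's step from enthalpy to free energy (harmonic, 1 atm), +1.2 kcal/mol, by its parts: 0.0 from translation, +0.1 from rotation, +1.1 kcal/mol from vibrations.

The alkene and the nitrogen chain are one structure at their saddle point, where the reacting atoms form a ring of five atoms, with C8-N6 and C11-N13 forming. The second reaction's step from enthalpy to free energy (harmonic, 1 atm), +13.0 kcal/mol, by its parts: +10.6 from translation, +4.9 from rotation, -2.5 kcal/mol from vibrations.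

With one species left of the arrow in one drawing and two in the other, translation and rotation, the motion of whole molecules, move the second reaction's barrier by +15.5 and the first reaction's by +0.1 kcal/mol: in the second reaction the vibrations give back a part of what the lost motion costs.

Ring closure and cyano shift make up the pair at hand, and as in 100 of 100 pairs of this kind, the reaction from two molecules has the higher step from enthalpy to free energy. At the saddle point the two partners are one structure: what were free motions of two whole molecules are vibrations of one; that costs entropy, and so free energy at 298.15 K.

Across both drawings, from the open chain to the closed ring, the largest single step in size is the same in both reactions, the step from enthalpy to free energy (harmonic, 1 atm): +1.2 kcal/mol in the first, +13.0 kcal/mol in the second.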